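The question is which bonds change along the path of `COC(=O)[C@:5]12[C@](C)(C(C)=O)C[C@H:4]([CH:1]=[N:7]1)[N:9]=[N:6]2>>COC(=O)[C:5]1=[N:7][CH:1]=[CH:4]C[C@@]1(C)C(C)=O.[N:9]#[N:6]`, where the transition state lies and how high the barrier stands.

C5 carries the ester group and is bonded to N6, to N7 and to a neighbouring ring carbon that bears a methyl group and an acetyl group. C4 is a methine carbon, bonded to N9, to C1 and to a ring methylene. C1 and N7 share the double bond of the imine, and N6 and N9 share the double bond of the azo bridge. As drawn, C5-N6 and N9-C4 break. C5-N7 rises to a double bond, C4-C1 rises to a double bond and C1-N7 drops to a single bond, while the N6-N9 double bond becomes the triple bond of dinitrogen.

As drawn, from left to right, this step is a retro-Diels-Alder loss of dinitrogen from the bicyclic adduct of an azine and an alkene.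

From these structures one would expect the two breaking bonds to be very unequal. The forecaster reasoned that the ester group on C5 should delocalize the radical or cationic character that stretching C5-N6 would put there (a mistake as to the cation, since an ester is an acceptor that stabilizes an adjacent radical but not a positive charge), and that the lone pair of the imine could lend support. C4 was thought to gain allylic stabilization only once the C1-N7 pi system started to shift. From this the forecaster concluded that C5-N6 would change first and that N9-C4 would let go only beyond the saddle point. It reasoned that this later cleavage would give a path in two stages. It judged that the stretching of C5-N6 needed before the saddle would make the transition state central. The forecaster argued that the support at C5 should keep the barrier moderate.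

What follows is electronic energy at B3LYP-D3(BJ)/def2-SVP in the gas phase wherever nothing else is named, with each barrier counted from the minimum at the reactant end of the path. By bond order is meant the Wiberg bond order in the IAO basis.

C5-N6 and N9-C4 are the bonds to read along the path. 4% into the stretch of the path in which the bonds change, the electronic energy at B3LYP-D3(BJ)/def2-SVP in the gas phase stands at 1.7 kcal/mol above the minimum at the reactant end of the path; C5-N6 is 1.66 Å long (bond order 0.79), N9-C4 is 1.56 Å long (0.87).

Where does the transition state lie? The transition state comes at 24% of the stretch of the path in which the bonds change. The blind forecast that the transition state would be central does not hold: the two breaking bonds have made 35% of their change in bond order at the transition state, on average: by that measure (under 40% early, over 60% late) it is early; where it lies on the way, in per cent of the stretch, is another measure.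

This saddle point corresponds to a barrier in electronic energy above the minimum at the reactant end of the path at ωB97M-V/def2-TZVP//B3LYP-D3(BJ)/def2-SVP in the gas phase that comes to 8.9 kcal/mol. Computed on the path itself is a barrier in electronic energy above the minimum at the reactant end of the path at B3LYP-D3(BJ)/def2-SVP in the gas phase that comes to 5.1 kcal/mol. The blind forecast of 32.0 kcal/mol for the barrier in electronic energy above the minimum at the reactant end of the path at B3LYP-D3(BJ)/def2-SVP in the gas phase came out 26.9 kcal/mol too high.

At what point of the stretch is each breaking bond half changed? C5-N6 is half changed at 31% of the stretch of the path in which the bonds change, and N9-C4 is half changed at 37% of that stretch.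

Do the two bonds part one after the other? The blind forecast that C5-N6 would change before N9-C4 along the path has the numbers leaning in its favour: they put C5-N6 ahead, though not by enough on every measure for a firm call.

As for the form of the path, the forecast that the path would run in two stages does not hold: the path has a single stage.

Back at C5-N6 and N9-C4, 98% into the stretch of the path in which the bonds change, the electronic energy at B3LYP-D3(BJ)/def2-SVP in the gas phase stands at 24.4 kcal/mol below the minimum at the reactant end of the path; C5-N6 is 2.48 Å long (bond order 0.05), N9-C4 is 2.54 Å long (0.05).

The point at 98% of that stretch is not the path's end: its energy stands 14.4 kcal/mol above the minimum at the product end of the path. The calculation gives a -38.8 kcal/mol reaction energy in electronic energy between the minima at the two ends of the path at B3LYP-D3(BJ)/def2-SVP in the gas phase.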